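`CNC(=O)[C@@H:6]([CH3:9])[O:5][C:8](C)=[O:3]>>CNC(=O)[CH:6]=[CH2:9].C[C:8](=[O:5])[OH:3]`

`COC(=O)c1ccc([C@H:6]([CH3:9])[O:5][C:8](C)=[O:3])cc1>>COC(=O)c1ccc([CH:6]=[CH2:9])cc1.C[C:8](=[O:5])[OH:3]`

The pair shown is made of two reactions of a single class: from left to right as drawn, an ester pyrolysis (syn elimination of an acid from a carboxylic or carbonic ester) each time.

Both reactions share one left-hand arrangement, an acetate ester of a secondary carbon. In each, the single molecule on the left-hand side has C6 bonded to the ester oxygen O5 and to the methyl carbon C9, which carries H9, while O5 is bonded to the acetyl carbon C8, whose carbonyl oxygen is O3. The right-hand side of each reaction holds two molecules: acetic acid, the same in both, and an alkene whose internal carbon C6 is double-bonded to the terminal carbon C9. Between these atoms the changes are also the same in both reactions. The new bond H9-O3 forms, H9-C9 breaks and C6-O5 breaks. C9-C6 rises to a double bond, O5-C8 rises to a double bond, and C8-O3 drops to a single bond. The one group changed is the substituent on C6. In the methylcarbamoyl member it is a methylcarbamoyl group, bound to C6 through its carbonyl carbon. In the 4-(methoxycarbonyl)phenyl member it is a phenyl ring, bound to C6 through one ring carbon and bearing a methoxycarbonyl group at the para position. On both sides of each reaction this group stands directly on C6, an atom whose bonds change, and it is next to C9 and, on the left-hand side, to O5.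

Reaction energies are ranked with their signs, the more negative being the lower, and not ranked at 1.0 kcal/mol or less apart; either member's reaction energy is a difference between the separate, relaxed molecules of the two sides: right-hand side less left-hand side; the reaction energies compared come from the single level B3LYP-D3(BJ)/def2-SVP, for the gas phase; the same structures, optimised at B3LYP-D3(BJ)/def2-SVP, are used for both kinds of energy, and the harmonic frequencies come from that level; free energy is meant at 298.15 K, with each molecule as an ideal gas at 1 atm; two product molecules have more free motion than the one reactant had, and only the free energy counts that gain of entropy.

In electronic energy, 22.8 kcal/mol is computed as the reaction energy of the methylcarbamoyl member, 19.0 kcal/mol as that of the 4-(methoxycarbonyl)phenyl member; the 4-(methoxycarbonyl)phenyl member's reaction energy is the lower of the two, by 3.8 kcal/mol.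

The reaction energies in free energy are 7.9 kcal/mol (the methylcarbamoyl member) and 5.1 kcal/mol (the 4-(methoxycarbonyl)phenyl member); the two differ by 2.8 kcal/mol, with the 4-(methoxycarbonyl)phenyl member the lower.

The difference, the 4-(methoxycarbonyl)phenyl member's reaction energy less the methylcarbamoyl member's, is what a formal exchange would cost or give: the 4-(methoxycarbonyl)phenyl member's reaction forwards together with the methylcarbamoyl member's backwards.

On going from electronic energy to free energy the reaction energy of the methylcarbamoyl member shifts by -14.9 kcal/mol, the one of the 4-(methoxycarbonyl)phenyl member by -13.9 kcal/mol; that takes the difference from -3.8 kcal/mol to -2.8 kcal/mol: a change of 1.0 kcal/mol.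

For this class the count runs over 156 pairs, which draw on 168 reactions: signs aside, the median is 14.8 kcal/mol for a reaction energy's shift and 0.5 kcal/mol for a difference's change, and 1.0 kcal/mol bounds the change in eight pairs out of ten; of 87 pairs with a lower member in electronic energy, that member is still the lower in free energy in 72, the other one in none, and the call is too close in 15; this pair was itself counted.

Looking ahead to the next pair of this class, the difference in electronic energy serves as the estimate in free energy, to within 1.0 kcal/mol eight times out of ten; of the 87 ranked pairs the ranking survives in 72; single reaction energies are shifted at least twice as much, 14.8 kcal/mol against 0.5 kcal/mol in the median; whether the harmonic treatment is right in itself, these counts do not say.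

This pair: a change of 1.0 kcal/mol in the difference, within the 1.0 kcal/mol that covers eight pairs in ten; the ranking is the same both times: the 4-(methoxycarbonyl)phenyl member lies lower in electronic energy and in free energy.

How often such an estimate holds was counted on some computed cases of the class; for further cases it may hold less often.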